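Student: When a paper quotes one barrier for this cycloaddition, how high is it at each of the levels that were tried?

Start with the bonds. The two molecules are `CC[C:1]([CH:8]=[CH2:3])=[CH2:2]` and `N#C/[CH:4]=[CH:6]/C#N`. C3-C4 forms and C2-C6 forms, each joining a methylene end of the ethyl-bearing molecule to one of the two carbons that carry a cyano group. Inside that molecule, C3-C8 drops to a single bond and C1-C2 drops to a single bond, while C8-C1 rises to a double bond. In the dinitrile, C4-C6 drops to a single bond. The result is `CC[C:1]1=[CH:8][CH2:3][C@@H:4](C#N)[C@H:6](C#N)[CH2:2]1`, with the ethyl group still on C1 and the two cyano groups on C4 and C6. At the saddle point the reacting atoms form a ring of six atoms.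

Now the bookkeeping. The saddle point and the minima on both sides were optimised at B3LYP-D3(BJ)/def2-SVP in the gas phase. Each of the remaining levels is a single point on those structures. What stays open is this: how high is the barrier at each level, what does each give for the reaction energy, and how large is each shift against the level of the geometry?

A convention comes before any energy: unless something else is named, an energy here is an electronic energy at B3LYP-D3(BJ)/def2-SVP in the gas phase, and a barrier is counted from the separated molecules.

For the barriers, keeping the structures of the saddle point and of the minima on both sides as B3LYP-D3(BJ)/def2-SVP gave them, the barrier in electronic energy above the separated molecules in the gas phase is 8.6 kcal/mol at B3LYP-D3(BJ)/def2-SVP, 7.5 kcal/mol at B3LYP-D3(BJ)/6-31G(d) and 15.5 kcal/mol at ωB97X-D/def2-TZVP.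

The reaction energies come next. At the level of the geometry the calculation gives a reaction energy in electronic energy between the separate, relaxed molecules of the two sides at B3LYP-D3(BJ)/def2-SVP in the gas phase that comes to -47.1 kcal/mol. The single point with the second basis set yields a reaction energy in electronic energy between the separate, relaxed molecules of the two sides at B3LYP-D3(BJ)/6-31G(d)//B3LYP-D3(BJ)/def2-SVP in the gas phase that comes to -47.3 kcal/mol. The third level returns a reaction energy in electronic energy between the separate, relaxed molecules of the two sides at ωB97X-D/def2-TZVP//B3LYP-D3(BJ)/def2-SVP in the gas phase that comes to -49.5 kcal/mol.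

Finally the shifts of the barrier, in the same order of levels. Going from B3LYP-D3(BJ)/def2-SVP to B3LYP-D3(BJ)/6-31G(d)//B3LYP-D3(BJ)/def2-SVP, in electronic energy in the gas phase, lowers the barrier, counted from the separated molecules, by 1.1 kcal/mol. Going from B3LYP-D3(BJ)/def2-SVP to ωB97X-D/def2-TZVP//B3LYP-D3(BJ)/def2-SVP, in electronic energy in the gas phase, raises the barrier, counted from the separated molecules, by 6.9 kcal/mol.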